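The forecaster thought first of a small nitrogen ring that would open at its carbon-carbon bond. The starting compound is `OC1(O)C[C:3]12[NH:9][CH2:5]2`. As drawn, C3, N9 and C5 make up a three-membered ring, and C3 belongs at the same time to a second three-membered ring, all carbon, in which a member next to C3 carries two hydroxyl groups. In the drawn product, `OC1(O)C/[C:3]1=[NH+:9]\[CH2-:5]`, C5-C3 breaks, N9 bears a formal positive charge and C5 a formal negative one.

The forecaster reasoned that the two electrons of the broken bond would spread over C3, N9 and C5. It expected that the two end carbons would have to turn until their former ring orbitals line up with the lone pair on nitrogen. In the forecaster's view this turning should be the demanding part and should set the barrier. The forecaster argued that C3, as the shared corner of two small rings, would gain some relief on opening one of them, and it expected this to take something off the barrier. The forecaster judged that the carbon with the two hydroxyl groups could help the negative end only by a mild pull through the bonds. It reasoned that C5, a plain methylene end, would have no group to steady the negative charge, so that the open form should lie well above the closed ring. The forecaster concluded that a transition state on the way to such a product should come late, with the carbon-carbon bond already largely broken and the ends turned.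

Now to the optimised structures, geometry before energy. In the closed ring the calculation finds a C5-C3 distance of 1.46 Å at the reactant end of the path. At the saddle point, where the reacting atoms still form a ring of three atoms, it has a C5-C3 distance of 2.03 Å at the transition state. On that stretched bond, the forecast of 2.15 Å for C5-C3 is 0.12 Å longer than the calculated value and counts as a hit.

How far has the bonding changed at that point? A word on terms: by bond order is meant the Wiberg bond order in the IAO basis, by charge the IAO charge, at B3LYP-D3(BJ)/def2-SVP. The saddle point shows a C5-C3 bond order of 0.59 at the transition state, and beside it a C5-N9 bond order of 1.25 and an N9-C3 bond order of 1.21. Counted along the path, C5-C3 has made 65% of its change in bond order. The path runs in one stage. As for the charges on the two carbons that part, the calculation has C5 with a charge of -0.17 e at the reactant end of the path and C3 with a charge of 0.07 e. The same two atoms appear as C5 with a charge of -0.20 e at the transition state and C3 with a charge of -0.02 e. On where the saddle point stands along the way, the blind forecast that the transition state would be late holds: this is a late transition state.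

That leaves the energies, and a convention for them: unless something else is named, an energy here is an electronic energy at ωB97M-V/def2-TZVP on geometries from B3LYP-D3(BJ)/def2-SVP in the gas phase, and a barrier is counted from the minimum at the reactant end of the path. The open form comes with a reaction energy of 30.0 kcal/mol in electronic energy between the minima at the two ends of the path at ωB97M-V/def2-TZVP//B3LYP-D3(BJ)/def2-SVP in the gas phase. For the climb itself there are three methods to look at. The method used for the geometries gives a 50.6 kcal/mol barrier in electronic energy above the minimum at the reactant end of the path at B3LYP-D3(BJ)/def2-SVP in the gas phase. A second functional returns a 58.6 kcal/mol barrier in electronic energy above the minimum at the reactant end of the path at M06-2X/def2-TZVP//B3LYP-D3(BJ)/def2-SVP in the gas phase. The third yields a 57.8 kcal/mol barrier in electronic energy above the minimum at the reactant end of the path at ωB97M-V/def2-TZVP//B3LYP-D3(BJ)/def2-SVP in the gas phase. Against this number, the blind forecast of 36.0 kcal/mol for the barrier in electronic energy above the minimum at the reactant end of the path at ωB97M-V/def2-TZVP//B3LYP-D3(BJ)/def2-SVP in the gas phase lies 21.8 kcal/mol under the calculated value.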